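How far along its path does the saddle point of the step `O=c1o[cH:8][cH:1][cH:4][cH:3]1.COC(OC)[CH:2]=[CH2:9]>>COC(OC)[C@H:2]1[C@@H:3]2C(=O)O[C@@H:8]([CH:1]=[CH:4]2)[CH2:9]1` lie, and where does that place it among the steps of its class?

Two bonds have to be made, C3-C2 and C8-C9, and the drawing shows no bond that breaks outright. In `O=c1[cH:3][cH:4][cH:1][cH:8]o1`, C3-C4 drops to a single bond, C1-C8 drops to a single bond and C4-C1 rises to a double bond. In `[CH2:9]=[CH:2]C(OC)OC`, C2-C9 drops to a single bond. The step drawn here, read from left to right, is a Diels-Alder reaction of a 2-pyrone with an alkene.

The pyrone is a six-membered ring of five carbon atoms and one oxygen atom. Its carbonyl carbon is bonded to that ring oxygen and to C3. The four carbons that react as the diene run as a chain C3, C4, C1, C8, with double bonds drawn between C3 and C4 and between C1 and C8. C3 bears one hydrogen and the carbonyl carbon of the ester group. C8 bears one hydrogen and the ring oxygen. C4 and C1 bear one hydrogen each and no substituent. No bond at the carbonyl carbon or the ring oxygen is drawn as changing.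

The alkene has two ends. C9 is a methylene end with two hydrogens, and C2 bears one hydrogen and a carbon that carries two methoxy groups and a hydrogen. That carbon and its methoxy groups take no part in the drawn bond changes and stand on C2 in the product too. The new bonds link C3 to C2 and C8 to C9, so the substituted alkene carbon comes to stand next to the carbon that bears the carbonyl group, and the methylene end next to the carbon that bears the ring oxygen.

In the product `COC(OC)[C@@H:2]1[CH2:9][C@@H:8]2[CH:1]=[CH:4][C@H:3]1C(=O)O2`, C3 and C8 are bridgeheads joined by three bridges of two atoms each: the carbonyl carbon with the ring oxygen, C4 with C1, and C2 with C9. C3, C8, C2 and C9 each carry four single bonds there, and the double bonds left are C4-C1 and that of the carbonyl group.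

A bond's progress is the share made of its change in Wiberg bond order from end to end of the path; the energies, electronic, in the gas phase, at B3LYP-D3(BJ)/def2-SVP, count from the complex of the two partners. The step has a barrier of 20.9 kcal/mol and a reaction energy of -20.4 kcal/mol. At the saddle point C3-C2 measures 2.28 Å (bond order 0.34) and C8-C9 measures 2.12 Å (bond order 0.42). 40%: so far, on the mean, the two forming bonds have come at the saddle point; over 181 steps of the class, computed alike, the median is 40%, and the middle eight tenths run from 37% to 43%: this step lies inside that span. Up to a reaction energy of -14.4 kcal/mol, their median, these steps make up the more downhill half, with saddle points at a median of 40%; the other half at 41%: within a point of each other: in this class the two halves do not part; this step is of the more downhill half. Its class beside two others computed alike, in the order of their median reaction energies; each gives that median and the median of how far the bonds have come at the saddle points: an oxidation of a sulfoxide to a sulfone by a peracid, 47 steps: -64.1 kcal/mol, 24%; this step's class, 181 steps: -14.4 kcal/mol, 40%; a cheletropic loss of sulfur dioxide from a 2,7-dihydrothiepine 1,1-dioxide to a hexa-1,3,5-triene whose middle double bond is cis along the chain, 106 steps: +12.3 kcal/mol, 64%. Within 3 points of the median of this step's class: there lie eight of ten or more of its steps, and so much a next step of the class has to allow for. At the more reliable ωB97M-V/def2-TZVP the median reaction energy for this step's class would be about -21 kcal/mol in place of -14.4 kcal/mol. At ωB97M-V/def2-TZVP the median reaction energy for the oxidation of a sulfoxide to a sulfone by a peracid would be about -78 kcal/mol in place of -64.1 kcal/mol. At ωB97M-V/def2-TZVP the median reaction energy for the cheletropic loss of sulfur dioxide from a 2,7-dihydrothiepine 1,1-dioxide to a hexa-1,3,5-triene whose middle double bond is cis along the chain would be about +22 kcal/mol in place of +12.3 kcal/mol.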